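In `CC(=O)[CH:1]=[N+:6]=[N-:8]`, C1 carries a hydrogen and an acetyl group, and its neighbour N6 bears the formal positive charge, with the formal negative charge on the terminal N8. In `c1ccc([C:3]#[CH:5])nc1`, C3 of the alkyne bears a pyridine ring, attached through the ring carbon next to the ring nitrogen, and C5 carries a hydrogen alone. The drawn product is `CC(=O)[C@H:1]1[N:6]=[N:8][C:3](c2ccccn2)=[CH:5]1`. The step drawn here, read from left to right, is a 1,3-dipolar cycloaddition of a diazo compound to an alkyne. Two bonds form, C1-C5 and N8-C3, and they close a ring of five atoms: C1, N6, N8, C3 and C5. C1-N6 drops to a single bond. In that ring C1 still holds its hydrogen and its acetyl group, while C3 holds the pyridine ring and is joined to C5 by a double bond, where the alkyne had a triple bond. The product as drawn carries no formal charge. The carbonyl group on C1 stands outside the ring as drawn.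

The path can now be followed from the reactant end. Unless something else is named, an energy here is an electronic energy at B3LYP-D3(BJ)/def2-SVP in the gas phase and a barrier is counted from the complex of the two partners. Further, by bond order is meant the Wiberg bond order in the IAO basis. The atoms to look at are C1 and C5, then N8 and C3: once 2% of the stretch of the path in which the bonds change lies behind, the electronic energy at B3LYP-D3(BJ)/def2-SVP in the gas phase has come to 13.5 kcal/mol above the complex of the two partners; C1-C5 measures 2.50 Å (bond order 0.07), N8-C3 measures 2.65 Å (0.05).

Where does the transition state lie? The transition state comes at 32% of the stretch of the path in which the bonds change. The climb to it comes out as a 22.3 kcal/mol barrier above the complex of the two partners, in electronic energy at B3LYP-D3(BJ)/def2-SVP in the gas phase. Beside this stands a 23.5 kcal/mol barrier above the complex of the two partners, in electronic energy at ωB97M-V/def2-TZVP//B3LYP-D3(BJ)/def2-SVP in the gas phase. The transition state is s-trans: the oxygen of the carbonyl group on C1 lies on the side of its bond to C1 away from the double bond C1-N6. How far have the forming bonds come there? The two forming bonds have made 29% of their change in bond order at the transition state, on average: by that measure (under 40% early, over 60% late) it is early; where it lies on the way, in per cent of the stretch, is another measure. Along the path the bonds change in one stage.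

Do C1-C5 and N8-C3 change together or one after the other? Along the path N8-C3 lags behind C1-C5. C1-C5 has made half of its change by 40% of the stretch of the path in which the bonds change, and N8-C3 has made half of its change by 59% of that stretch.

The atoms to look at are again C1 and C5, then N8 and C3: once 97% of the stretch of the path in which the bonds change lies behind, the electronic energy at B3LYP-D3(BJ)/def2-SVP in the gas phase has come to 25.6 kcal/mol below the complex of the two partners; C1-C5 measures 1.52 Å (bond order 1.00), N8-C3 measures 1.59 Å (0.96). The point at 97% of that stretch is not the path's end: its energy stands 10.4 kcal/mol above the minimum at the product end of the path. For the step as a whole, the calculation finds a reaction energy that comes to -36.0 kcal/mol between the minima at the two ends of the path, in electronic energy at B3LYP-D3(BJ)/def2-SVP in the gas phase.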